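In `N[C:7](O/[CH:8]=[CH:9]/O)=[O:4]>>N[C:7]12O[CH:8]1[CH:9](O)[O:4]2`, C7-C8 and C9-O4 form, and C8-C9 and C7-O4 each drop to a single bond. The steps classed with this one are steps that start from one molecule, taken from a public data set and computed anew; they share one pattern of bonds with it: a carbon-carbon bond forms, a carbon-oxygen bond forms, a carbon-carbon double bond becomes a single bond and a carbon-oxygen double bond becomes a single bond. For the class it counts which bonds change and which of them share an atom, nothing else in the molecule; no member has more than 9 non-hydrogen atoms. The reactant is a carbamate ester of an enediol, a single open chain. C7 is the carbonyl carbon: it bears the amino group, the double bond to O4 and the oxygen that links it to C8. C8 and C9 are the two carbons of the alkene, each with one hydrogen; C8 carries the linking oxygen and C9 a hydroxyl group. One oxygen atom separates C7 from C8, and O4 and C9 stand at the two ends of the chain. At the saddle point the reacting atoms C7, C8, C9 and O4 form a ring of four atoms. The product is bicyclic. The new C7-C8 bond closes a three-membered ring with the linking oxygen, and the new C9-O4 bond closes a four-membered ring that shares C7-C8 with it. C7 now bears the amino group and three ring bonds, to the ring oxygen, O4 and C8. C8 bears the ring oxygen and one hydrogen beside its two carbons, C9 bears the hydroxyl group, one hydrogen and O4, and O4 bridges C7 and C9. Gas phase, electronic energies, barriers from the minimum at the reactant end of the path; the geometries come from B3LYP-D3(BJ)/def2-SVP. At B3LYP-D3(BJ)/def2-SVP this step's barrier is 74.7 kcal/mol, at ωB97M-V/def2-TZVP 69.5 kcal/mol: a move by -5.2 kcal/mol. Its class, 118 steps computed alike, has a median of -2.7 kcal/mol for that change, with eight of ten from -4.7 kcal/mol to -1.2 kcal/mol: this step lies under the lower end of that span. Add the class's median to a barrier at B3LYP-D3(BJ)/def2-SVP: in eight of ten or more of these steps the sum lay within 2.0 kcal/mol of the barrier at ωB97M-V/def2-TZVP; on a next step of the class allow for as much. Left as it stands, this step's 74.7 kcal/mol at B3LYP-D3(BJ)/def2-SVP lies 5.2 kcal/mol from its barrier at ωB97M-V/def2-TZVP; with the median added the sum reads 72.0 kcal/mol and misses by 2.5 kcal/mol: outside the allowance. This step is itself among the 118 steps counted.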